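What the forecaster could see in this case was a drawing: the structures of the two molecules, the bonds that change, the level of theory and the medium. What it could not see was any number of the calculation, neither an energy nor a length. The step as drawn is `Fc1ccc([C:9]#[N+:4][S-:3])cc1.C[C:5]#[C:2]Br>>C[c:5]1[s:3][n:4][c:9](-c2ccc(F)cc2)[c:2]1Br`.

As drawn, from left to right, this step is a 1,3-dipolar cycloaddition of a nitrile sulfide to an alkyne.

Partner A is `Fc1ccc([C:9]#[N+:4][S-:3])cc1`, which bears S3, N4 and C9, and partner B is `C[C:5]#[C:2]Br`, which bears C2 and C5. In partner A, C9 carries the fluorophenyl ring and is triply bonded to N4, N4 bears the formal positive charge, and S3 bears the formal negative charge. In partner B, C2 and C5 are joined by a triple bond, with the bromine on C2 and the methyl group on C5. The new bonds are C9-C2 and S3-C5, and N4 stays bonded to S3 throughout. The product as drawn has a five-membered ring.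

From the drawing alone, the forecaster reasoned that the bromine should pull electron density from C2 and that this should make C2 the better partner for the nucleophilic end of the dipole. It mistakenly thought that the fluoroaryl group should make C9 that nucleophilic end, which in a nitrile sulfide is the sulfur. The forecaster pictured the methyl-bearing C5 as a natural partner for the soft and polarizable sulfur. It expected the C9-C2 distance to be the shorter at the transition state and the S3-C5 distance to be noticeably longer because of the larger covalent radius of sulfur. The forecaster reasoned that partner A should be a high-energy, short-lived species and that closing the ring should release a great deal of energy. The forecaster inferred its figure for the barrier from these two points. It concluded that the transition state should be early, with both forming bonds still long.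

The calculation locates a saddle point with a single imaginary frequency of 361i cm-1, and the path has a single stage. Its geometry is the natural place to begin. The optimised structure has a C9-C2 distance of 2.37 Å at the transition state.

The forecast of 2.25 Å for C9-C2 came out 0.12 Å too short, which counts as a hit. The sulfur contact stands at an S3-C5 distance of 2.72 Å.

The forecast of 2.55 Å for S3-C5 came out 0.17 Å too short. For comparison, the closed ring has a C9-C2 distance of 1.44 Å at the product end of the path and an S3-C5 distance of 1.73 Å. In the motion across the saddle point, of the stretching of the two forming bonds in the imaginary mode, C9-C2 makes up 78%, and of the stretching of the two forming bonds in the imaginary mode, S3-C5 makes up 22%.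

Distances alone leave open how far the electrons have reorganised, so bond orders come next. Here bond orders are Wiberg bond orders in the IAO basis and charges are IAO charges, at B3LYP-D3(BJ)/def2-SVP. The bond order of C9-C2 at the transition state, 0.20, and that of S3-C5, 0.22, are about the same. C9-C2 stands at 17% of its change in bond order at the transition state, and S3-C5 stands at 19% of its change in bond order. S3-C5 and C9-C2 are about equally far along at the transition state. On average the two forming bonds stand at 18% of their change in bond order at the transition state. The blind forecast that the transition state would be early holds: this is an early transition state. Inside the two partners, the saddle point has a bond order of 2.20 for C9-N4 at the transition state and a bond order of 2.53 for C2-C5.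

The electronic side of the encounter can be read from the frontier orbitals and from the charges. Among the orbitals, the gap from the HOMO of partner A to the LUMO of partner B at B3LYP-D3(BJ)/def2-SVP, 6.1 eV, is larger than the gap from the HOMO of partner B to the LUMO of partner A at B3LYP-D3(BJ)/def2-SVP, 5.0 eV. On charge, partner A has given up 0.09 e of charge at the transition state, and partner B has taken up 0.09 e of charge at the transition state. For the sulfur end, the path runs from a charge of -0.10 e on S3 at the reactant end of the path to a charge of 0.02 e on S3 at the transition state.

The energy of the saddle point is the remaining question. The level is ωB97M-V/def2-TZVP//B3LYP-D3(BJ)/def2-SVP in the gas phase and the energies are given in electronic energy, unless something else is named; a barrier is counted from the complex of the two partners. One way into it is to split the cost between the partners. Partner A needs 12.0 kcal/mol of electronic energy to distort partner A into its transition-state shape at B3LYP-D3(BJ)/def2-SVP in the gas phase. Partner B needs 12.9 kcal/mol of electronic energy to distort partner B into its transition-state shape at B3LYP-D3(BJ)/def2-SVP in the gas phase. Set against these stands an electronic interaction energy of -16.0 kcal/mol between the two distorted partners at the transition state at B3LYP-D3(BJ)/def2-SVP in the gas phase. The 12.0 kcal/mol of electronic energy to distort partner A, the 12.9 kcal/mol of electronic energy to distort partner B and the electronic interaction energy of -16.0 kcal/mol between them add up to the barrier of 8.9 kcal/mol in electronic energy above the separated molecules at B3LYP-D3(BJ)/def2-SVP in the gas phase. Beyond the saddle point, the step ends at a reaction energy of -82.9 kcal/mol in electronic energy between the minima at the two ends of the path at ωB97M-V/def2-TZVP//B3LYP-D3(BJ)/def2-SVP in the gas phase. For the climb itself, the calculation has a barrier in electronic energy above the complex of the two partners at ωB97M-V/def2-TZVP//B3LYP-D3(BJ)/def2-SVP in the gas phase that comes to 18.9 kcal/mol. The blind forecast of 14.0 kcal/mol for the barrier in electronic energy above the complex of the two partners at ωB97M-V/def2-TZVP//B3LYP-D3(BJ)/def2-SVP in the gas phase came out 4.9 kcal/mol too low.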